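I start with what is drawn. The reactant is `Brc1ccc([C@@H:1]([C:3]#[CH:9])[O:7][CH:2]=[CH2:5])cc1`. C1 carries three things: the bromophenyl ring, the alkyne carbon C3, and the ether oxygen O7. C3 is triply bonded to C9, and C9 is a terminal carbon with one hydrogen. On the other side of O7 sits a vinyl group, C2 doubly bonded to C5, with C5 as the free methylene end.

Now the product, `Brc1ccc([CH:1]=[C:3]=[CH:9][CH2:5][CH:2]=[O:7])cc1`. I compare atom by atom. C5-C9 forms. O7-C1 breaks. C2-O7 rises to a double bond, and that gives the aldehyde. C1-C3 rises to a double bond. C5-C2 drops to a single bond. The triple bond C3-C9 goes to a double bond, so C1, C3 and C9 make up an allene attached to the ring. I count the reacting atoms: C1, O7, C2, C5, C9, C3. At the transition state they form a ring of six atoms.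

What would one expect from this alone? The forecaster pictured a single sigmatropic shift with no intermediate, so it expected the path to run in one stage. The forecaster reasoned that the aryl group on C1 would stabilise the density developing there as the oxygen leaves, so the carbon-oxygen cleavage should run ahead of the carbon-carbon closure. The forecaster thought the new carbonyl group would pull the transition state toward the reactant side, but it judged that the cost of bending the linear alkyne would keep the transition state central. For the barrier the forecaster assumed a moderately demanding thermal process, and it expected the aryl group and the conjugation of the emerging allene with the ring to take something off.

Now I walk the path. Conventions come before anything else: energies are given in electronic energy at B3LYP-D3(BJ)/def2-SVP in the gas phase, unless something else is named, and a barrier is counted from the minimum at the reactant end of the path. Also, charges are IAO charges and bond orders are Wiberg bond orders in the IAO basis.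

I watch two bonds, the one that breaks and the one that forms. Near the reactant end of the stretch, at 3% of the stretch of the path in which the bonds change the electronic energy at B3LYP-D3(BJ)/def2-SVP in the gas phase is 12.2 kcal/mol above the minimum at the reactant end of the path, with C5-C9 at 2.80 Å (bond order 0.03), O7-C1 at 1.48 Å (0.86).

Next question: where is the top? In the calculation the transition state lies at 39% of the stretch of the path in which the bonds change. The climb to it comes out as a barrier of 22.9 kcal/mol in electronic energy above the minimum at the reactant end of the path at B3LYP-D3(BJ)/def2-SVP in the gas phase. On the same geometries a second method yields a barrier of 29.6 kcal/mol in electronic energy above the minimum at the reactant end of the path at ωB97M-V/def2-TZVP//B3LYP-D3(BJ)/def2-SVP in the gas phase. On the height, then: the blind forecast of 27.0 kcal/mol for the barrier in electronic energy above the minimum at the reactant end of the path at B3LYP-D3(BJ)/def2-SVP in the gas phase was 4.1 kcal/mol too high. As for the place of the top, the blind forecast that the transition state would be central does not hold: judged by how far the bond changes have come, the transition state is early.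

Which of my two bonds moves when? O7-C1 is half changed at 37% of the stretch of the path in which the bonds change, and C5-C9 is half changed at 60% of that stretch. The blind forecast that O7-C1 would change before C5-C9 along the path holds: along the path C5-C9 lags behind O7-C1.

How many stages does the path have? The forecast that the path would run in one stage holds: along the path the bonds change in one stage.

I finish at the product end and look at the same two bonds again: at 97% of the stretch of the path in which the bonds change the electronic energy at B3LYP-D3(BJ)/def2-SVP in the gas phase is 12.1 kcal/mol below the minimum at the reactant end of the path, with C5-C9 at 1.62 Å (bond order 0.91), O7-C1 at 2.37 Å (0.04).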